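`[C:4]([NH:2][c:5]1[cH:3]cccn1)([c:8]1[c:7](nc2n1CCS2(=O)=O)C)=[O:6]`

We start with an imidazole ring fused along a carbon-nitrogen edge to a second ring, closed by a sulfone and a methylene chain. C7 of the imidazole holds a methyl group, and C8 holds the carbonyl carbon C4, which bears O6 and the amide nitrogen N2. N2 carries H2 and the pyridine carbon C5, and C5 sits between the pyridine nitrogen and C3. We put it on the board: `[C:4]([NH:2][c:5]1[cH:3]cccn1)([c:8]1[c:7](nc2n1CCS2(=O)=O)C)=[O:6]` The moving part is the bond C4-N2, and we follow H2 and C5 around it, watching where each sits against O6. No bond forms or breaks: this is a turn around the bond from carbon to nitrogen in an N-aryl amide. Every point we write down comes from the same calculation. Both geometries and energies come from OrbMol v2, which is a neural network potential.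

The forecaster saw the structures, the kind of step and a remark on the starting form, and no number. It took C4-N2 for an amide bond whose partial double character set the barrier, and it judged the donation from N2 into the carbonyl already weakened, with the electron-poor pyridine ring sharing that lone pair and the electron-rich imidazole competing as a donor at C4. The start looked the less favoured geometry, with H2 beside O6 pushing the pyridine ring against the methyl on C7 or the ring methylene next to C8, and that crowding cost conjugation and shortened the climb. The end looked the usual arrangement, with C5 beside O6, the pyridine ring lying almost in the amide plane, its nitrogen pointing away from O6, and H2 small enough to face the imidazole substituents. At the saddle it pictured N2 pyramidal, its lone pair out of conjugation and C4-N2 stretched toward a single bond. From the raised start it committed to a barrier below that of a simple alkyl amide.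

Now we turn to the calculation. Which atom sits beside O6 at each end? The side of O6 is held by H2 in the first minimum and by C5 in the second minimum. The dihedral angle O6-C4-N2-H2 runs from about 10° through 80° at the saddle to about -175°, and the torsion angle O6-C4-N2-C5 passes from about -145° through -58° at the saddle to about 0°. At the transition state H2 and C5 straddle the carbonyl plane and lean toward O6. What does the axis do along the way? At the saddle point C4-N2 stands at 1.44 Å; it is 1.38 Å in the first minimum and 1.36 Å in the second minimum. At the saddle point the total of the bond angles around N2 comes to about 345°; it is 354° in the first minimum and 360° in the second minimum. C4-C8 comes to 1.45 Å in the transition structure, against 1.47 Å in the first minimum and 1.47 Å in the second minimum. The departure from flat about C8-C4 reads about 10° in the transition structure, against about 30° in the first minimum and about 10° in the second minimum. A turn about N2-C5 comes with the motion. The twist about N2-C5 (zero when flat) is about 20° in the first minimum, about 30° in the transition state and about 5° in the second minimum. Only one of the two ways over the top was followed.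

Next we write the energies on the board. The measure is gas-phase electronic energy, from the first minimum, save where noted. We find a climb of 9.3 kcal/mol in electronic energy to the saddle point, alongside a barrier of 8.5 kcal/mol in free energy (298 K, one atmosphere, low modes treated after Grimme). The barrier rests on a single initial conformer. The step ends 5.3 kcal/mol below its start in electronic energy, and in free energy at 298 K the end lies at -5.2 kcal/mol against the start. We also note 14.6 kcal/mol in electronic energy for the reverse step. OrbMol v2 imitates ωB97M-V/def2-TZVPD.

We now hold the forecast against these figures. For the barrier in electronic energy the forecast stood at 12.0 kcal/mol, 2.7 kcal/mol too high. On end minus start in electronic energy the forecaster named -4.5 kcal/mol, which is 0.8 kcal/mol too high, and on the axis at the transition state the forecaster said 1.43 Å, which is 0.01 Å too short.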